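The formyl member is drawn as `COC[N:9]=[N+:3]=[N-:2].C[C:8](C=O)=[CH2:6]>>COC[N:9]1[N:3]=[N:2][CH2:6][C@:8]1(C)C=O`, and the hydroxymethyl member as `COC[N:9]=[N+:3]=[N-:2].C[C:8](CO)=[CH2:6]>>COC[N:9]1[N:3]=[N:2][CH2:6][C@:8]1(C)CO`.

The pair shown is made of two reactions of a single class: each time, from left to right as drawn, a 1,3-dipolar cycloaddition of an azide to an alkene.

Both reactions have the same azide on the left-hand side, a chain of the three nitrogen atoms N9, N3 and N2 with a methoxymethyl group on N9. Its partner in each is an alkene in which C8 is double-bonded to the methylene end C6 and bears a methyl group. On the right-hand side of each stands one molecule with a ring of five atoms: N9, N3, N2, C6 and C8. That side has two bonds that the left-hand side has not: N9-C8 and N2-C6 form. No connection between two atoms is gone outright. N9-N3 drops to a single bond, C8-C6 drops to a single bond, and the formal charges on N3 and N2 are gone. The one group that is changed stands on C8: a formyl group in the formyl member, a hydroxymethyl group in the hydroxymethyl member. On each side it sits directly on an atom whose bonds change: on the alkene carbon C8 on the left-hand side, and on the ring carbon C8, bonded to N9 and C6, on the right-hand side.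

A reaction energy is, for both members, the difference between the separate, relaxed molecules of the two sides, left-hand side subtracted from right-hand side; reactants and products keep the structures optimised at B3LYP-D3(BJ)/def2-SVP, at whichever level their energy is computed; only the level changes; the reaction energies stay electronic and in the gas phase; which member has the lower, that is the more negative, reaction energy is said only for differences above 1.0 kcal/mol.

For the reaction energy at M06-2X/def2-TZVP the calculation returns -24.9 kcal/mol for the formyl member and -32.4 kcal/mol for the hydroxymethyl member: a difference of 7.5 kcal/mol, and the hydroxymethyl member lies lower.

The formyl member has a reaction energy of -28.1 kcal/mol at ωB97M-V/def2-TZVP, the hydroxymethyl member one of -35.8 kcal/mol; the two differ by 7.7 kcal/mol, with the hydroxymethyl member the lower.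

The difference, the hydroxymethyl member's reaction energy less the formyl member's, is what a formal exchange would cost or give: the hydroxymethyl member's reaction forwards together with the formyl member's backwards.

As the level changes, the formyl member's reaction energy shifts by -3.2 kcal/mol, the hydroxymethyl member's by -3.4 kcal/mol; that takes the difference from -7.5 kcal/mol to -7.7 kcal/mol: a change of 0.2 kcal/mol.

For 837 counted pairs from 758 reactions of the class, a pair's difference changes by a median of 0.2 kcal/mol, against 3.3 kcal/mol for a reaction energy alone, both as sizes; in eight pairs out of ten the change is 0.4 kcal/mol or less; of 538 pairs with a lower member at M06-2X/def2-TZVP, that member is still the lower at ωB97M-V/def2-TZVP in 514, the other one in none, and the call is too close in 24; the pairs counted for the class include this pair.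

For one more pair from the class, no correction is applied: the difference at M06-2X/def2-TZVP is taken over at ωB97M-V/def2-TZVP, and eight times out of ten that misses by 0.4 kcal/mol or less; in 514 of the 538 ranked pairs the lower member stays the same; single reaction energies are shifted at least twice as much, 3.3 kcal/mol against 0.2 kcal/mol in the median; agreement between the two settings is counted; the accuracy of either level is a separate matter.

This pair: a change of 0.2 kcal/mol in the difference, within the 0.4 kcal/mol that covers eight pairs in ten; the hydroxymethyl member stays the lower member, at M06-2X/def2-TZVP and at ωB97M-V/def2-TZVP.

How often such an estimate holds was counted on some computed cases of the class; for further cases it may hold less often.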